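Take the step as drawn: `C[C:5](=[CH2:6])[C:2](F)=[CH2:9].Fc1ccccc1C[CH:7]=[O:8]>>C[C:5]1=[C:2](F)[CH2:9][C@H:7](Cc2ccccc2F)[O:8][CH2:6]1`. Two molecules stand on the left. In the first, C5 carries a methyl group and a double bond to the methylene end C6, while C2 carries a fluorine atom and a double bond to the methylene end C9; a single bond joins C2 to C5. In the second, C7 is the aldehyde carbon, doubly bonded to O8, and it bears a hydrogen and a methylene linker. That linker leads to a benzene ring with a fluorine atom on the ring carbon beside it. So each reacting end of the first molecule has a substituted carbon as its neighbour: C6 has the methyl-bearing C5, and C9 has the fluorine-bearing C2.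

What must change? Two bonds form, C9-C7 and C6-O8, and the product holds a ring of six atoms: C2, C5, C6, O8, C7 and C9. C7-O8, C9-C2 and C5-C6 each drop to a single bond, and C2-C5 rises to a double bond.

As drawn, from left to right, this step is a hetero-Diels-Alder reaction of a diene with a heterodienophile.

What has to be known before a barrier is quoted for this step? The place to begin is where the geometries come from. The saddle point and the minima on both sides were optimised at B3LYP-D3(BJ)/def2-SVP, and every other level here is a single point on those geometries. The saddle point has an exo shape, and its reacting atoms form a ring of six atoms. Two questions stay open. Does the barrier depend on the level used, and in which direction? Does the reaction energy depend on it as well?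

One convention comes before any energy: unless something else is named, an energy here is an electronic energy at B3LYP-D3(BJ)/def2-SVP in the gas phase and a barrier is counted from the separated molecules.

Start with the level that differs from the geometry's own in its basis set alone. Set against B3LYP-D3(BJ)/def2-SVP, B3LYP-D3(BJ)/6-31G(d)//B3LYP-D3(BJ)/def2-SVP lowers the barrier, counted from the separated molecules, by 1.1 kcal/mol; both barriers are in electronic energy in the gas phase. The next level differs in both functional and basis set. Set against B3LYP-D3(BJ)/def2-SVP, M06-2X/6-311+G(d,p)//B3LYP-D3(BJ)/def2-SVP raises the barrier, counted from the separated molecules, by 5.3 kcal/mol; both barriers are in electronic energy in the gas phase. The remaining level keeps that functional and takes another basis set. Set against B3LYP-D3(BJ)/def2-SVP, M06-2X/def2-TZVP//B3LYP-D3(BJ)/def2-SVP raises the barrier, counted from the separated molecules, by 6.9 kcal/mol; both barriers are in electronic energy in the gas phase.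

Those are differences, and a sceptic wants the barriers themselves. What does each one come to? With the saddle point and the minima on both sides kept as optimised at B3LYP-D3(BJ)/def2-SVP, the barrier in electronic energy above the separated molecules in the gas phase comes to 17.4 kcal/mol at B3LYP-D3(BJ)/def2-SVP, 16.3 kcal/mol at B3LYP-D3(BJ)/6-31G(d), 22.7 kcal/mol at M06-2X/6-311+G(d,p) and 24.3 kcal/mol at M06-2X/def2-TZVP.

How much energy separates the two sides of the step? The calculation arrives at a -29.7 kcal/mol reaction energy in electronic energy between the separate, relaxed molecules of the two sides at B3LYP-D3(BJ)/def2-SVP in the gas phase. Taking the single points in the same order, the first comes to a -29.7 kcal/mol reaction energy in electronic energy between the separate, relaxed molecules of the two sides at B3LYP-D3(BJ)/6-31G(d)//B3LYP-D3(BJ)/def2-SVP in the gas phase. The second comes to a -30.5 kcal/mol reaction energy in electronic energy between the separate, relaxed molecules of the two sides at M06-2X/6-311+G(d,p)//B3LYP-D3(BJ)/def2-SVP in the gas phase. The third comes to a -29.6 kcal/mol reaction energy in electronic energy between the separate, relaxed molecules of the two sides at M06-2X/def2-TZVP//B3LYP-D3(BJ)/def2-SVP in the gas phase.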